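The forecaster thought first of a ring of six reacting atoms, drawn from the two reactants `[OH:4][CH:5]=[CH2:2]` and `CC(C)=[C:7]=[CH2:6]`. As drawn, the hydroxyl hydrogen H4 is bonded to O4 in the first reactant, and C2 is the methylene carbon of its double bond to C5. In the second reactant C7 is the central carbon of the cumulated double bonds and C6 is its methylene carbon. The product `CC(C)=[C:7]([CH3:6])[CH2:2][CH:5]=[O:4]` shows what changes. O4-H4 breaks. C6-H4 forms. C7-C2 forms.

The forecaster reasoned that the driving force would be strong, since a carbonyl group would be gained for the price of an oxygen-hydrogen bond and a carbon-carbon pi bond. It reasoned further that the cumulated pi system would be high in energy and would be turned into an ordinary alkene carrying methyl groups. The product was therefore expected to lie well below the reactants, and the forecaster inferred that the transition state should resemble the reactants more than the product.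

For the barrier, the forecaster argued that O4 should give up its hydrogen readily, because the bond to H4 would weaken as the carbonyl group develops. It pictured C2 as a nucleophilic carbon and expected C7 to be the natural site of attack. The forecaster assumed that the two methyl groups would stabilise the developing alkene and would hinder the approach to C7 very little. The forecaster concluded that the barrier should be below that of a hydrocarbon reaction of the same type. On the geometry, the forecaster expected the hydrogen transfer to be only moderately advanced, with H4 at an intermediate distance from C6, and it expected the new carbon-carbon bond to be long still.

Bond orders (Wiberg, IAO basis) and IAO charges are ours, at B3LYP-D3(BJ)/def2-SVP on the geometries of the RGD1 data set. The saddle point and the energies are that set's own: electronic energies at B3LYP-D3/TZVP in the gas phase, each side as the set optimised it, each molecule on its own. The set assigned the saddle point to this reaction with a trained classifier, and it reports no path followed from it at a DFT level.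

The geometry comes before the energies, beginning with the hydrogen and its new partner. The optimised saddle point has C6-H4 measuring 1.63 Å at the transition state. For this distance, the forecast of 1.40 Å for C6-H4 was 0.23 Å too short. The carbon-carbon contact appears as C7-C2 measuring 2.05 Å. The forecast of 2.20 Å for C7-C2 was 0.15 Å too long, which counts as a hit. The bond that H4 gives up is found as O4-H4 measuring 1.08 Å.

Bond orders say how far each of the three bonds has changed in this one picture. On the two new bonds: C6-H4 stands at 26% of its change in bond order, and C7-C2 stands at 44% of its change in bond order. For the oxygen-hydrogen bond, O4-H4 stands at 29% of its change in bond order. Over all of them, the three forming and breaking bonds have made 33% of their change in bond order on average. As to the position of the saddle point between the two sides, the blind forecast that the transition state would be early holds: the transition state is early.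

The energies come next. Between reactants and product the calculation finds a reaction energy of -40.6 kcal/mol. The way back has a reverse barrier of 63.8 kcal/mol above the product. In the forward direction the saddle point stands at a barrier of 23.2 kcal/mol above the separate reactants. Regarding this height, the blind forecast of 23.0 kcal/mol for the barrier was 0.2 kcal/mol too low, which counts as a hit.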